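`C/C=[C:7](O)\[C:6]([OH:1])=[CH:9]/N>>[H]/[O+:1]=[C-:6]/[CH:9](N)/[C:7](O)=C\C` The reactant as drawn is an open chain: a diene with a hydroxyl group on each inner carbon, a methyl group at one end and an amino group at the other. In the product the carbon bearing the amino group is bonded to the hydroxy-substituted alkene carbon, and a carbon with only two neighbours stays at the chain end, next to a protonated oxygen. One bond forms, C7-C9, and one bond breaks, C6-C7.

In e, and in the order reactant end of the path, transition state, product end, the labelled atoms bear these IAO charges, at B3LYP-D3(BJ)/def2-SVP: O1 -0.49, -0.44, -0.36; C6 0.08, -0.12, -0.05; C7 0.15, 0.19, 0.18; C9 -0.08, 0.01, -0.04. C6 is the carbon that carries the hydroxyl oxygen O1 and is drawn with a formal negative charge in the product; among the labelled atoms C6 has become more negative by 0.20 e on the way to the transition state, more than any other.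

The Wiberg bond orders (IAO basis, at B3LYP-D3(BJ)/def2-SVP) of the bonds that change, again at the reactant end of the path, the transition state and the product end: C7-C9 0.00, 0.65, 0.92; C6-C7 1.06, 0.50, 0.06; C6-O1 1.01, 1.15, 1.42; C6-C9 1.66, 1.14, 1.02. C7, the migrating alkene carbon with its own hydroxyl group, is attached to C6 in the reactant and to C9 in the product, and these three carbons make up the ring of the transition state; none of the bonds that form or break is clearly ahead at the transition state: each has gone through 56% to 70% of its change in bond order. The synchronicity at the transition state is 0.89: it is counted only over the bonds that form or break (C7-C9 and C6-C7), not over those that only change their order, and 1 would mean that all of them have gone through the same share of their change in bond order. The transition state has a single imaginary frequency of 418i cm-1; of the stretching of the two forming and breaking bonds in that mode C6-C7 makes up the largest share, 74%. Three changing bonds end at C6, the atom left with two neighbours in the product. The Wiberg orders of an atom's own changing bonds, summed at the reactant end of the path, then at the transition state, then at the product end: C6 (C6-C7, C6-O1 and C6-C9): 3.73, 2.79, 2.50, with a value at the transition state that is neither its lowest nor its highest by as much as 0.10. For this migration of the hydroxy-substituted alkenyl group from C6 to C9 the calculation gives a 56.7 kcal/mol barrier in electronic energy above the minimum at the reactant end of the path at ωB97M-V/def2-TZVP//B3LYP-D3(BJ)/def2-SVP in the gas phase.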